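Groups at the reacting atoms, read off `C[C:9]1=[C:6](C)C[N:8]=[C:3]1N>>C[C:9]1=[C:3](N)[N:8]2C[C@:6]21C`: C3 bears an amino group, C6 and C9 a methyl group each, and a methylene carbon sits between C6 and N8. Sorted by what happens to the bonds, this step stands with steps that start from one molecule, from a public data set, recomputed at one level, in which likewise a carbon-nitrogen bond forms, a carbon-carbon single bond becomes a double bond, a carbon-carbon double bond becomes a single bond and a carbon-nitrogen double bond becomes a single bond. The sorting looks at the changing bonds and at which of them share an atom, at nothing beyond in the molecule; the members hold up to 9 non-hydrogen atoms. The reactant is one five-membered ring: C3, N8, the methylene carbon, C6, C9. Its two double bonds are C3-N8 and C9-C6, joined through the single bond C3-C9. C3 is bonded to two nitrogens, the ring's N8 and the amino nitrogen. N8 has just two neighbours in the ring and carries no hydrogen. Note for later: C6 and N8 both sit next to the methylene carbon, so the new bond spans that one carbon. In this step C6-N8 forms, C9-C6 drops to a single bond, C3-C9 rises to a double bond and C3-N8 drops to a single bond. The product is a fused bicycle: the new C6-N8 bond is shared by a three-membered ring (N8, methylene carbon, C6) and a four-membered ring (N8, C3, C9, C6). N8 now bears three single bonds to carbon, and C6 bears four carbon or nitrogen neighbours, a stereocentre as drawn. In this class one molecule passes through the saddle point; its barriers here are measured from the minimum at the reactant end of the path, at B3LYP-D3(BJ)/def2-SVP, gas phase, on that level's own geometries and harmonic frequencies. Vibrations keep half a quantum each even at absolute zero: the zero-point energy; its change on the way to the saddle point goes into the barrier. This step has an electronic barrier of 77.9 kcal/mol; with zero-point energy it stands at 75.3 kcal/mol: a correction of -2.6 kcal/mol. In the 212 steps counted for this class the median correction is -1.3 kcal/mol, four in five from -2.0 kcal/mol to -0.8 kcal/mol; this step's correction lies under that range. With 1.3 kcal/mol taken off, the electronic barrier met the barrier with zero-point energy within 0.7 kcal/mol in at least four of five counted steps; the same serves for a further step of the class. 77.9 kcal/mol less 1.3 kcal/mol leaves 76.6 kcal/mol; computed: 75.3 kcal/mol; the gap, 1.3 kcal/mol, lies outside the margin.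

How often such an estimate holds was counted on some computed cases of the class; for further cases it may hold less often.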